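`CC[C:3](=[O:5])/[CH:4]=[C:2](/C)[O:6][C:1](=O)c1ccccc1`

As drawn, C3 is a ketone carbon: it carries an ethyl group and a doubly bonded oxygen, O5. Its neighbour C4 carries a single hydrogen and is joined by a double bond to C2. C2 carries a methyl group and a singly bonded oxygen, O6. O6 in turn bears a benzoyl group, whose carbonyl carbon is C1, and C1 has its own doubly bonded oxygen and a phenyl ring. The reactant, with these labels, is `CC[C:3](=[O:5])/[CH:4]=[C:2](/C)[O:6][C:1](=O)c1ccccc1`. It thus has a three-carbon unit, C3, C4 and C2, with an oxygen at each of its outer carbons: O5 is bonded to C3 alone, and O6 links C2 to the benzoyl group.

In the reaction, O5-C1 forms and O6-C1 breaks in the same step, and C1 passes from one oxygen to the other with its carbonyl oxygen and its phenyl ring. Along the three-carbon unit, the drawn bonds change as well: C3-C4 rises to a double bond, C4-C2 drops to a single bond, O5-C3 drops to a single bond and C2-O6 rises to a double bond.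

The product is `CC/[C:3]([O:5][C:1](=O)c1ccccc1)=[CH:4]/[C:2](C)=[O:6]`, an isomer of the reactant. In it the ethyl group is still on C3, which now also bears O5 with the benzoyl group attached. The hydrogen is still on C4, and the methyl group is still on C2, which is now the ketone carbon with O6 as its doubly bonded oxygen. The ketone of the reactant lies at the ethyl side of the unit, and that of the product lies at the methyl side.

For this reaction's class there is a card, counted over 35 reactions that we computed ourselves; as drawn, each is a 1,5-shift of an acyl group between the two oxygens of an enol ester of a 1,3-dicarbonyl compound, and each has a path that joins its two ends; all of them start from an enol formate, acetate or other ester formed at the acetyl group of a 1,3-diketone, or an enol acetate formed at the formyl group of a 3-oxoaldehyde, and have 14 to 23 non-hydrogen atoms in all; this reaction, of which the same holds, is not among them. Energies are electronic energies at ωB97M-V/def2-TZVP//B3LYP-D3(BJ)/def2-SVP in the gas phase; a barrier counts from the minimum at the reactant end of the path. Eight of ten barriers of the card lie between 12.4 kcal/mol and 16.6 kcal/mol; the median, 14.5 kcal/mol, is the estimate for this reaction. As an estimate for a member left out, the median of the others has a mean absolute error of 1.1 kcal/mol; for 77% of the members it lies within two kcal/mol. For this reaction the calculation gives a barrier of 16.4 kcal/mol. This barrier lies inside the span in which eight of ten of the card's barriers lie. The estimate missed by 1.9 kcal/mol, too low; that is larger than the card's mean error of 1.1 kcal/mol. At the saddle point, O5-C1 measures 1.67 Å to 1.78 Å in eight of ten of the card's reactions; the estimate, their median, is 1.75 Å, the calculated length 1.73 Å, 0.02 Å apart; O6-C1 measures 1.68 Å to 1.80 Å in eight of ten of the card's reactions; the estimate, their median, is 1.76 Å, the calculated length 1.73 Å, 0.03 Å apart. As judged by how far its bonds have changed, the saddle point is central.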